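`COc1ccc([C:3]2=[C:1](C(F)(F)F)[CH2:8][O:2][C:4](=O)[CH2:5]2)cc1`

Start with what sits where. C3 carries a para-methoxyphenyl group and C1 carries a trifluoromethyl group, and these two carbons share the ring double bond. C8 is a methylene on C1, bonded to the ring oxygen O2. C5 is a methylene on C3, bonded to the carbonyl carbon C4. O2 is the ester oxygen on that same C4, so the ring closes there. The ring of the reactant has six members, one of them oxygen.

Drawn out, the step is `COc1ccc([C:3]2=[C:1](C(F)(F)F)[CH2:8][O:2][C:4](=O)[CH2:5]2)cc1>>COc1ccc([C:3]([C:1](C(F)(F)F)=[CH2:8])=[CH2:5])cc1.O=[C:4]=[O:2]`.

Reading across: C5-C4 breaks and C8-O2 breaks. C5-C3, C1-C8 and O2-C4 each rise to a double bond, and C3-C1 drops to a single bond. Bookkeeping check for later: every one of the six ring bonds is on that list, and the bonds to the two substituents are on it nowhere. C4 leaves with O2 and the carbonyl oxygen as carbon dioxide. What stays is a chain running C8, C1, C3, C5, with the trifluoromethyl group on C1, the aryl group on C3 and the two methylenes at the ends.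

The step drawn here, read from left to right, is a retro-hetero-Diels-Alder loss of carbon dioxide from a 3,6-dihydro-2-pyranone to a diene.

What can be reasoned from the drawing alone? From the structures the forecaster expected a single continuous stage with no intermediate. The forecaster reasoned that C8-O2 should loosen first. It argued that this polar carbon-oxygen single bond would stretch readily and pass charge to the oxygens of the departing carbon dioxide. The carbon-carbon bond next to the carbonyl should be the stiffer one. The forecaster thought that the para methoxy group would push density toward C3 and C5. It reasoned that this push would help C5-C4 follow once the carbon-oxygen bond had begun to give way. The forecaster assumed that the trifluoromethyl group on C1 would slow that cleavage slightly and leave its lead in place. For the height of the barrier, the forecaster weighed two single bonds that must break against the new double bonds and the stable linear carbon dioxide. The forecaster judged that these new fragments would be well formed only after both bonds had largely gone, so the transition state should lie near the middle of the path.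

Now the path itself. The level is B3LYP-D3(BJ)/def2-SVP in the gas phase and the energies are given in electronic energy, unless something else is named; a barrier is counted from the minimum at the reactant end of the path. Bond orders are Wiberg bond orders in the IAO basis.

The two ring bonds to watch on the way up are C5-C4 and C8-O2, the pair that breaks. 25% into the stretch of the path in which the bonds change, the electronic energy at B3LYP-D3(BJ)/def2-SVP in the gas phase stands at 27.9 kcal/mol above the minimum at the reactant end of the path; C5-C4 is 1.56 Å long (bond order 0.88), C8-O2 is 1.91 Å long (0.62).

Where does the top of the climb lie? The transition state comes at 53% of the stretch of the path in which the bonds change. The calculation finds a barrier of 36.2 kcal/mol in electronic energy above the minimum at the reactant end of the path at B3LYP-D3(BJ)/def2-SVP in the gas phase. Right beside it stands a barrier of 42.8 kcal/mol in electronic energy above the minimum at the reactant end of the path at ωB97M-V/def2-TZVP//B3LYP-D3(BJ)/def2-SVP in the gas phase. On the height, the blind forecast of 40.0 kcal/mol for the barrier in electronic energy above the minimum at the reactant end of the path at B3LYP-D3(BJ)/def2-SVP in the gas phase lies 3.8 kcal/mol over the calculated value. The blind forecast that the transition state would be central holds: judged by how far the bond changes have come, the transition state is central.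

Next question: do C5-C4 and C8-O2 change together or one after the other? C8-O2 is half changed at 37% of the stretch of the path in which the bonds change, and C5-C4 is half changed at 64% of that stretch. At the transition state, C5-C4 is less advanced than C8-O2. As for the sequence, the blind forecast that C8-O2 would change before C5-C4 along the path holds: along the path C8-O2 changes before C5-C4. The forecast that the path would run in one stage holds: the path runs in one stage.

Past the saddle point, the same two ring bonds are the thing to read once more, along with the energy that goes with them. 98% into the stretch of the path in which the bonds change, the electronic energy at B3LYP-D3(BJ)/def2-SVP in the gas phase stands at 17.8 kcal/mol above the minimum at the reactant end of the path; C5-C4 is 2.34 Å long (bond order 0.09), C8-O2 is 2.55 Å long (0.02).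

At 98% of that stretch the path is not yet at its end: the energy there lies 19.7 kcal/mol above the minimum at the product end of the path. The step carries a -1.9 kcal/mol reaction energy in electronic energy between the minima at the two ends of the path at B3LYP-D3(BJ)/def2-SVP in the gas phase.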